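The bond that has to break in `C[C@H:7]1[CH:2]=[C:5](Oc2ccccc2)[O:3]1>>C/[CH:7]=[CH:2]/[C:5](Oc1ccccc1)=[O:3]` is O3-C7. Nothing in the drawing asks for a bond between atoms that stand apart on the left. Three further bonds stay in place and change their order.

The step drawn here, read from left to right, is a four-electron ring opening of a 2H-oxete.

The reactant holds a four-membered ring with one oxygen atom in it. Read around, its members are O3, C5, C2 and C7, with a double bond between C5 and C2. C7 carries a methyl group and a hydrogen, and it is drawn as a stereocentre. C5 carries the phenoxy group. C2 sits between C5 and C7 on both sides of the arrow, and it carries one hydrogen on both sides. The methyl group and the phenoxy group stay on the same carbon atoms throughout the drawing.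

On the right the ring is gone. The chain runs from the methyl group through C7 and C2 to C5, which now bears O3 as a carbonyl oxygen and the phenoxy group as its second oxygen, so the product is an ester, with a double bond drawn trans between C7 and C2. Bond by bond, C5-C2 drops to a single bond. O3-C5 rises to a double bond. C2-C7 rises to a double bond. In the drawing, the carbon-carbon double bond thus moves from one side of C2 to the other, and a second double bond appears at C5. Every bond of the ring takes part.

That leaves several questions open. How many stages does the path run in? Where along it does the transition state lie? How high is the barrier, and how high at a second level of theory? How long is O3-C7 at the transition state, and what bond order does it have there? Where does that point stand relative to the product end?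

Two conventions apply to all that comes next. Throughout, barriers are counted from the minimum at the reactant end of the path; unless something else is named they are given in electronic energy, in the gas phase, at B3LYP-D3(BJ)/def2-SVP. Likewise, bond orders are Wiberg bond orders in the IAO basis.

On the climb, the atoms to watch are O3 and C7, the two ends of the bond that has to break. At 6% of the stretch of the path in which the bonds change the electronic energy at B3LYP-D3(BJ)/def2-SVP in the gas phase is 7.6 kcal/mol above the minimum at the reactant end of the path, with O3-C7 at 1.62 Å (bond order 0.81).

What shape does the whole route have? The path runs in one stage. And where on it stands the saddle point? The transition state lies at 53% of the stretch of the path in which the bonds change. Judged by how far the bond changes have come, the transition state is central.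

The saddle point stands at a 17.3 kcal/mol barrier in electronic energy above the minimum at the reactant end of the path at B3LYP-D3(BJ)/def2-SVP in the gas phase. Beside it stands a 20.0 kcal/mol barrier in electronic energy above the minimum at the reactant end of the path at ωB97M-V/def2-TZVP//B3LYP-D3(BJ)/def2-SVP in the gas phase.

At that same place the atoms to look at are once again O3 and C7. At 53% of the stretch of the path in which the bonds change the electronic energy at B3LYP-D3(BJ)/def2-SVP in the gas phase is 17.3 kcal/mol above the minimum at the reactant end of the path, with O3-C7 at 1.95 Å (bond order 0.49). At 53% of that stretch the path is not yet at its end: the energy there lies 59.3 kcal/mol above the minimum at the product end of the path. The calculation gives a -42.0 kcal/mol reaction energy in electronic energy between the minima at the two ends of the path at B3LYP-D3(BJ)/def2-SVP in the gas phase.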